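I read the two structures as drawn. The hydroxy member is `C[C:7](=[O:4])[CH:8](O)[C:1](N)=O`, and its product is `C/[C:7]([O:4][C:1](N)=O)=[CH:8]\O`. The hydrogen member is `C[C:7](=[O:4])[CH2:8][C:1](N)=O`, and its product is `C[C:7]([O:4][C:1](N)=O)=[CH2:8]`. Both reactants have a methyl ketone at C7, with O4 as the ketone oxygen. Both have a primary amide at C1. C8 sits between C7 and C1. The one change is the group on C8, hydroxy in one member and hydrogen in the other. C8 is a reacting atom, and the group stands directly on it.

Now the bonds. C1-O4 forms. C1-C8 breaks. C7-C8 rises to a double bond, and C7-O4 drops to a single bond. The reacting atoms C1, C8, C7 and O4 make a ring of four atoms at the transition state.

What would one expect of the hydroxy group? The forecaster reasoned that C8 would take on negative charge at the saddle point, shared with O4. It reasoned that a lone pair on the hydroxy oxygen would repel this charge, and that its inductive pull would help only slightly. The forecaster thought that the hydroxy group could also stabilise the reactant by a contact with the amide oxygen, and that this contact would be weakened at the saddle point. The forecaster concluded that both effects would tell against the hydroxy member.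

I need energies now, and I fix the convention: the level is B3LYP-D3/TZVP in the gas phase and the energies are given in electronic energy, unless something else is named; a barrier is counted from the reactant as the data set optimised it on its own. The energies are the RGD1 data set's own, at B3LYP-D3/TZVP; the set assigned each saddle point to its reaction with a trained classifier and reports no path followed from any of them at a DFT level; bond orders and charges are ours, at B3LYP-D3(BJ)/def2-SVP on the data set's geometries.

On which member has the barrier of which height: the blind forecast that the hydrogen member would have the lower barrier holds: the barrier in electronic energy at B3LYP-D3/TZVP in the gas phase (above the reactant as the data set optimised it on its own) for the hydrogen member, 66.5 kcal/mol, is lower than that for the hydroxy member, 69.5 kcal/mol. From one member to the other, the calculation gives that the barrier in electronic energy at B3LYP-D3/TZVP in the gas phase (above the reactant as the data set optimised it on its own) of the hydroxy member lies 3.0 kcal/mol above that of the hydrogen member.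

Next I look at each transition state. For the terms I use, bond orders are Wiberg bond orders in the IAO basis and charges are IAO charges, at B3LYP-D3(BJ)/def2-SVP on the data set's geometries. The group stands on C8. The bond I ask about is the breaking one, and the calculation gives that the share of its change in bond order that C8-C1 has made at the transition state of the hydrogen member, 64%, and the share of its change in bond order that C1-C8 has made at the transition state of the hydroxy member, 65%, are about the same. Then the forming bond, where the share of its change in bond order that C1-O4 has made at the transition state of the hydrogen member, 42%, and that at the transition state of the hydroxy member, 45%, are about the same. On the position of the saddle point, the transition state is central in both members.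

Now the charges. At the substituted carbon the calculation finds that the charge on C8 at the transition state of the hydroxy member, -0.10 e, is more positive than that at the transition state of the hydrogen member, -0.47 e. At the attacking oxygen, the charge on O4 at the transition state of the hydrogen member, -0.44 e, and that at the transition state of the hydroxy member, -0.43 e, are about the same. The migrating carbon carries 0.52 e on C1 at the transition state of the hydroxy member and 0.54 e on C1 at the transition state of the hydrogen member.

Then the two product sides: the reaction energy in electronic energy at B3LYP-D3/TZVP in the gas phase (between the molecules of the two sides, each as the data set optimised it on its own) for the hydrogen member, 12.6 kcal/mol, is lower than that for the hydroxy member, 15.5 kcal/mol.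

On the size of the gap between the two barriers: the blind forecast of 3.0 kcal/mol for the gap by which the hydrogen member would lie below the other, both barriers taken in electronic energy at B3LYP-D3/TZVP in the gas phase (above the reactant as the data set optimised it on its own), came out exactly right, which counts as a hit.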